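Both reactions start from the same partner, `O=C/[CH:8]=[CH:5]/Cl`, in which C8 carries the aldehyde group and C5 carries a chlorine. The diene `C/[CH:2]=[CH:1]/[CH:9]=[CH:7]/Cl` has a methyl group on C2 and a chlorine on C7. The diene `C/[CH:2]=[CH:1]/[CH:9]=[CH:7]/OC` keeps the methyl group on C2 and has a methoxy group on C7.

Where does the change sit relative to the reacting atoms? It sits directly on one of them. C7 is an end of the diene and gains a bond to C8, while C2 at the other end gains a bond to C5. Two bonds form and a ring of six atoms closes. C1-C9 rises to a double bond, and C2-C1, C9-C7 and C5-C8 drop to single bonds.

What should a group on C7 do to the barrier? The forecaster reasoned that the aldehyde group would make the partner electron-poor, so that a richer diene should react with a lower barrier. The forecaster judged that a chlorine on C7 would enrich the diene only weakly. The forecaster argued that a methoxy group on C7 would act as a strong donor and, mistakenly, that it would concentrate electron density on that carbon; such a donor instead enriches C9 and the far end of the diene, C2. The forecaster concluded that the methoxy member would have the lower barrier by a clear gap.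

Barriers are counted from the separated molecules; unless something else is named they are given in electronic energy, in the gas phase, at ωB97M-V/def2-TZVP//B3LYP-D3(BJ)/def2-SVP. On the direction of the effect: the blind forecast that the methoxy member would have the lower barrier holds: the barrier in electronic energy above the separated molecules at ωB97M-V/def2-TZVP//B3LYP-D3(BJ)/def2-SVP in the gas phase for the chloro member, 17.0 kcal/mol, is higher than that for the methoxy member, 14.9 kcal/mol. The blind forecast of 5.0 kcal/mol for the gap by which the methoxy member would lie below the other, both barriers taken in electronic energy above the separated molecules at ωB97M-V/def2-TZVP//B3LYP-D3(BJ)/def2-SVP in the gas phase, came out 2.9 kcal/mol too large.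

How do the two barriers stand in the calculation? There, the barrier in electronic energy above the separated molecules at ωB97M-V/def2-TZVP//B3LYP-D3(BJ)/def2-SVP in the gas phase of the chloro member lies 2.1 kcal/mol above that of the methoxy member.

By bond order is meant the Wiberg bond order in the IAO basis, at B3LYP-D3(BJ)/def2-SVP. By that measure, how far has C7-C8, the bond on the changed carbon, come at each transition state? The share of its change in bond order that C7-C8 has made at the transition state of the methoxy member, 18%, is smaller than that at the transition state of the chloro member, 26%.

The other new bond, C2-C5, is the next to ask about. Across the pair, the two members are about the same in the mean share of their change in bond order that the two forming bonds have made and the share of its change in bond order that C2-C5 has made, all at the transition state. Within each member, the two new bonds can then be set against each other: C2-C5 is further along than C7-C8 at the transition state of the chloro member, and at the transition state of the methoxy member, C2-C5 is further along than C7-C8.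

Where on the path do the two saddle points stand? The transition state is early in both members.

How evenly do the two new bonds change? The synchronicity at the transition state of the methoxy member, 0.54, is smaller than that at the transition state of the chloro member, 0.73.

Where does the step end? The reaction energy in electronic energy between the separate, relaxed molecules of the two sides at ωB97M-V/def2-TZVP//B3LYP-D3(BJ)/def2-SVP in the gas phase for the methoxy member, -41.4 kcal/mol, is higher than that for the chloro member, -45.2 kcal/mol.

The two barriers can be read once more with the method of the geometries: the barrier in electronic energy above the separated molecules at B3LYP-D3(BJ)/def2-SVP in the gas phase for the methoxy member, 7.7 kcal/mol, is lower than that for the chloro member, 9.5 kcal/mol.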